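How far can the median of a class stand in for one of its members? The question is taken up for a single rearrangement, `C=[C:7]([CH:4]=O)/[CH:1]=[CH:6]\O>>C=[C:7]=[CH:1][C@H:6](O)[CH:4]=O`, and it is put to the geometry of the saddle point and then to the barrier.

The structures come first. In the reactant `C=[C:7]([CH:4]=O)/[CH:1]=[CH:6]\O` the carbon C7 carries three things: a terminal methylene group by a double bond, the formyl carbon C4, and the carbon C1. C1 is doubly bonded to C6, and C6 bears the hydroxyl group. In the product `C=[C:7]=[CH:1][C@H:6](O)[CH:4]=O` the formyl carbon sits on C6 instead, beside the hydroxyl group, and C7 has become the middle carbon of an allene. Reading one drawing against the other, C4-C6 forms and C7-C4 breaks. C7-C1 rises to a double bond, and C6-C1 drops to a single bond. The formyl group thus moves from one end of the chain C7, C1, C6 to the other, and the reacting atoms C4, C7, C1 and C6 form a ring of four atoms at the transition state.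

To which set of reactions does this one belong, and over which of them are the statistics counted?

The class is defined by the bonds that form, break and change their bond order (C4-C6 forms, C7-C4 breaks, and C7-C1 and C6-C1 change their bond order), by one reactant molecule and by the RGD1 data set, computed anew at B3LYP-D3(BJ)/def2-SVP; nothing else is shared by rule. The numbers of the class are counted over 55 of the reactions of this class from the RGD1 data set that we have computed anew, each with a path of our own that joins its two ends.

The lengths are considered next. How long is the breaking bond at the saddle points of this set? The statistics show a median C7-C4 length of 1.94 Å at the transition states of the class, with a 90th-percentile C7-C4 length of 2.33 Å. For the forming bond the statistics hold a 90th-percentile C4-C6 length of 2.38 Å. What do these statistics say for the present reaction when it is itself left aside? For the forming bond, the class card's estimate of 1.98 Å for C4-C6 at the transition state, made without this reaction, came out 0.10 Å too long. For the breaking bond, the class card's estimate of 1.96 Å for C7-C4 at the transition state, made without this reaction, came out 0.08 Å too long. The optimised saddle point itself has lengths of 1.88 Å for C4-C6 and 1.88 Å for C7-C4 at the transition state. How far has one bond come against the other? A definition is needed at this point: by bond order is meant the Wiberg bond order in the IAO basis, at B3LYP-D3(BJ)/def2-SVP. On that basis, at the transition state, C4-C6 and C7-C4 are about equally far along, and this is a central transition state.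

Now the energies, and with them a convention: energies are given in electronic energy at ωB97M-V/def2-TZVP//B3LYP-D3(BJ)/def2-SVP in the gas phase, unless something else is named, and a barrier is counted from the minimum at the reactant end of the path. The anchor for the barrier is a median barrier of the class of 66.0 kcal/mol in electronic energy above the minimum at the reactant end of the path. Beside it the spread of the set is marked by a 10th-percentile barrier of the class of 47.8 kcal/mol. How good is such a median as a stand-in within its own set? The test of leaving members out gives a mean absolute error of 13.1 kcal/mol for the card's own estimate of the barrier in electronic energy (the median of the other members), each member left out in turn, and for 7% of the members the left-out estimate lies within two kcal/mol of the calculated barrier. What does the same procedure yield for the formyl shift discussed above? In this case, the class card's estimate of 65.7 kcal/mol for the barrier in electronic energy above the minimum at the reactant end of the path at ωB97M-V/def2-TZVP//B3LYP-D3(BJ)/def2-SVP in the gas phase, made without this reaction, came out 18.0 kcal/mol too low. The reaction's own energies remain, and one of them is a reaction energy of 23.7 kcal/mol in electronic energy between the minima at the two ends of the path at ωB97M-V/def2-TZVP//B3LYP-D3(BJ)/def2-SVP in the gas phase. For the reaction itself the calculation finds an 83.7 kcal/mol barrier in electronic energy above the minimum at the reactant end of the path at ωB97M-V/def2-TZVP//B3LYP-D3(BJ)/def2-SVP in the gas phase.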